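`[RhH2+:8]<-1<-2(<-[OH:5]C)(<-[P:4](CC[P:2]2(c2ccccc2)c2ccccc2)(c2ccccc2)c2ccccc2)<-[CH2:6]=[CH:3]1CN1C(=[O:7])C(CCC(=O)NO)=CCC1`

Some things stay put. The ring amide keeps its nitrogen and its carbonyl O7, the ring keeps its own alkene, and the side chain still ends in a hydroxamic acid. P2 and P4 stay on Rh8, and an unnamed hydrogen stays there too. Here is the step: `[RhH2+:8]<-1<-2(<-[OH:5]C)(<-[P:4](CC[P:2]2(c2ccccc2)c2ccccc2)(c2ccccc2)c2ccccc2)<-[CH2:6]=[CH:3]1CN1C(=[O:7])C(CCC(=O)NO)=CCC1>>[RhH+:8]<-1(<-[P:2](CC[P:4]1(c1ccccc1)c1ccccc1)(c1ccccc1)c1ccccc1)([C@@H:3]([CH3:6])CN1C(C(=CCC1)CCC(=O)NO)=[O:7])<-[OH:5]C`. An arrow in the drawing marks a ligand atom that lends electrons to the metal, and arrows from neighbouring carbons stand for one side-on hold. What happens here is a hydride shift from a cationic rhodium dihydride to the end carbon of a bound alkene. I note my sources before I read on. The neural network potential OrbMol v2 yielded geometries and energies. Now I read the metal. In the starting complex Rh8 carries bis(diphenylphosphino)ethane and methanol. The whole bears one positive charge overall, with no counterion. In the first drawing C3-C6 is the alkene, held side-on. In the last drawing C3 is bonded to Rh8 and C6 is a methyl group. Which bonds change? C6-H8 forms while Rh8-H8 and Rh8-C6 turn into an agostic contact. Does the alkene have to turn before H8 can go? The alkene starts lined up with the bond from Rh8 to H8, so no turn is in the barrier. Does the last drawing tell me everything about H8? At the end H8 and C6 are held by Rh8 in an agostic contact, which the drawing omits. How many ligand arrangements do I have? One arrangement of the ligands was computed. I walk the three points now, starting with the moving hydrogen. Rh8-H8 runs from 1.58 Å through 1.62 Å at the top of the barrier to 1.85 Å. At the top of the barrier Rh8-C6 measures 2.23 Å; it is 2.27 Å in the starting form and 2.32 Å in the final form. What about the new bond? No length is given for C6-H8 at the transition state, where the method is less certain. In the final form C6-H8 is 1.19 Å. Next I check the old alkene. C3-C6 goes from 1.37 Å in the starting form to 1.42 Å at the top of the barrier and to 1.49 Å in the final form. At the top of the barrier Rh8-C3 is 2.15 Å, in the final form 2.07 Å. The phosphorus atoms come next. At the top of the barrier Rh8-P4 measures 2.32 Å; it is 2.37 Å in the starting form and 2.23 Å in the final form. Rh8-P2 is 2.26 Å in the starting form, 2.32 Å at the top of the barrier and 2.36 Å in the final form. What happens between H5 on the methanol and O7? H5···O7 keeps the value 1.7 Å from start to end. Energies remain. OrbMol v2 imitates ωB97M-V/def2-TZVPD, and a small network trained at that level on similar steps corrected the electronic energies. Zero-point energy is left out of the electronic energies, while a hydrogen moves in this step. Values are gas-phase electronic energy, measured from the starting form. I read off a barrier that comes to 4.7 kcal/mol. The barrier rests on one starting conformer. The end lies at 0.3 kcal/mol against the start, which counts as level. Just this step of the cycle was computed.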